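`CO[B-:6](OC)([c:7]1ccoc1)[N:1](C)[Cl:4]`

How high is the barrier of this step, and from where do I count it?

Let us begin with what sits around the reacting atoms. Boron B6 carries two methoxy groups, a furan ring bound through its carbon C7, and the nitrogen N1. N1 in turn carries a methyl group and the chlorine Cl4. Here is the whole step as drawn: `CO[B-:6](OC)([c:7]1ccoc1)[N:1](C)[Cl:4]>>CO[B:6](OC)[N:1](C)[c:7]1ccoc1.[Cl-:4]`. The formal negative charge of the reactant stands on B6, and on the right of the arrow it stands on the free chloride. In the product, B6 holds the two methoxy groups and N1, while N1 holds the methyl group and the furan ring. Three bonds change: C7-N1 forms, C7-B6 breaks and N1-Cl4 breaks. The step drawn here, read from left to right, is a shift of carbon from boron to nitrogen with loss of chloride.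

Now think about what one would expect from these structures alone. The forecaster expected a low-to-moderate barrier. It reasoned that chloride is an excellent leaving group. It reasoned that the furan ring is a willing migrating group and that the migration is a short one across one bond. The forecaster expected a strongly downhill step as well. It reasoned that a weak nitrogen-chlorine bond and a boron-carbon bond are traded for a strong carbon-nitrogen bond. It argued that boron should end up stabilised by three donor heteroatoms, and that the charge should move onto a well-solvated chloride.

One saddle point can be quoted as several numbers, all of them correct, and we will take them one at a time. What follows is electronic energy at ωB97M-V/def2-TZVP on geometries from B3LYP-D3(BJ)/ma-def2-SVP (with p functions on hydrogen) in a conductor-like polarizable continuum model of tetrahydrofuran, with each barrier counted from the reactant at its lowest located minimum, wherever nothing else is named; the geometries were optimised in that medium too. In the calculation, the step has a barrier of 22.2 kcal/mol at ωB97M-V/def2-TZVP//B3LYP-D3(BJ)/ma-def2-SVP (with p functions on hydrogen) in a conductor-like polarizable continuum model of tetrahydrofuran, in electronic energy, above the reactant at its lowest located minimum. The blind forecast of 14.0 kcal/mol for the barrier in electronic energy above the reactant at its lowest located minimum at ωB97M-V/def2-TZVP//B3LYP-D3(BJ)/ma-def2-SVP (with p functions on hydrogen) in a conductor-like polarizable continuum model of tetrahydrofuran turned out 8.2 kcal/mol too low.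

Next, your question about the starting point. Counting from the end of the path itself gives a barrier of 19.9 kcal/mol at ωB97M-V/def2-TZVP//B3LYP-D3(BJ)/ma-def2-SVP (with p functions on hydrogen) in a conductor-like polarizable continuum model of tetrahydrofuran, in electronic energy, above the minimum at the reactant end of the path.

Now keep the structures and change the method. Level after level on the same structures (the saddle point and the minima on both sides, from B3LYP-D3(BJ)/ma-def2-SVP (with p functions on hydrogen)), the barrier in electronic energy above the reactant at its lowest located minimum in a conductor-like polarizable continuum model of tetrahydrofuran reads 11.6 kcal/mol at B3LYP-D3(BJ)/ma-def2-SVP (with p functions on hydrogen), 23.1 kcal/mol at M06-2X/def2-TZVP, 18.4 kcal/mol at PBE0-D3(BJ)/def2-TZVP, 20.5 kcal/mol at ωB97X-D/def2-TZVP and 22.2 kcal/mol at ωB97M-V/def2-TZVP.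

The surrounding medium comes last, and the calculation varies it on fixed geometries. Going from the gas phase to a conductor-like polarizable continuum model of tetrahydrofuran at B3LYP-D3(BJ)/ma-def2-SVP (with p functions on hydrogen), both on the geometries optimised in a conductor-like polarizable continuum model of tetrahydrofuran, in electronic energy, lowers the barrier, counted from the reactant at its lowest located minimum, by 6.2 kcal/mol. A second continuum carries its own shift: going from the gas phase to a conductor-like polarizable continuum model of dichloromethane at B3LYP-D3(BJ)/ma-def2-SVP (with p functions on hydrogen), both on the geometries optimised in a conductor-like polarizable continuum model of tetrahydrofuran, in electronic energy, lowers the barrier, counted from the reactant at its lowest located minimum, by 6.5 kcal/mol. A third one completes the set: going from the gas phase to a conductor-like polarizable continuum model of water at B3LYP-D3(BJ)/ma-def2-SVP (with p functions on hydrogen), both on the geometries optimised in a conductor-like polarizable continuum model of tetrahydrofuran, in electronic energy, lowers the barrier, counted from the reactant at its lowest located minimum, by 7.6 kcal/mol.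

Where does the step lead? The path has a -64.0 kcal/mol reaction energy at ωB97M-V/def2-TZVP//B3LYP-D3(BJ)/ma-def2-SVP (with p functions on hydrogen) in a conductor-like polarizable continuum model of tetrahydrofuran, in electronic energy, between the minima at the two ends of the path. The geometry's own method gives a -72.3 kcal/mol reaction energy at B3LYP-D3(BJ)/ma-def2-SVP (with p functions on hydrogen) in a conductor-like polarizable continuum model of tetrahydrofuran, in electronic energy, between the minima at the two ends of the path. The separated species show a -56.7 kcal/mol reaction energy at ωB97M-V/def2-TZVP//B3LYP-D3(BJ)/ma-def2-SVP (with p functions on hydrogen) in a conductor-like polarizable continuum model of tetrahydrofuran, in electronic energy, between the separate, relaxed molecules of the two sides. The blind forecast of -45.0 kcal/mol for the reaction energy in electronic energy between the separate, relaxed molecules of the two sides at ωB97M-V/def2-TZVP//B3LYP-D3(BJ)/ma-def2-SVP (with p functions on hydrogen) in a conductor-like polarizable continuum model of tetrahydrofuran turned out 11.7 kcal/mol too high.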